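The first thing to strike the eye in `C/[N+:1]([CH2-:8])=[CH:7]/c1ccccc1.[CH:5]#[CH:2]>>C[N:1]1[CH2:8][CH:2]=[CH:5][C@H:7]1c1ccccc1` is the positively charged nitrogen N1 with the negatively charged methylene end C8 bonded to it. The forecaster reasoned that C7 and C8 would share that negative charge, like the two ends of an allyl-type anion.

The step drawn here, read from left to right, is a 1,3-dipolar cycloaddition of an azomethine ylide to an alkyne. Partner A is `[CH2-:8]/[N+:1](C)=[CH:7]\c1ccccc1`, which bears N1, C7 and C8, and partner B is `[CH:5]#[CH:2]`, which bears C2 and C5. In the drawn structures, C7 bears the phenyl group, C8 two hydrogens and N1 the methyl group, while C2 and C5 are the two carbons of the triple bond. Two bonds must form, C7-C5 and C8-C2, and they close a ring of five atoms. C7-N1 drops to a single bond, and the triple bond between C2 and C5 becomes the double bond of the ring.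

The forecaster reasoned that partner A should be a high-lying dipole with a small gap to the pi system of partner B. On that reading the barrier should be low. The phenyl group on C7 was thought to spread some of the charge and to make partner A less reactive. The forecaster expected partner B to be unactivated as well, and it reasoned that the barrier should stay clear of zero. The forecaster guessed one figure for the barrier from these considerations.

The forecaster judged that the two new bonds would differ in length at the transition state. With no substituent and the greater share of negative charge, C8 should make C8-C2 the shorter bond. The phenyl group on C7 should draw charge into its ring and leave C7-C5 the longer. The forecaster guessed a distance for each. The forecaster reasoned that a strongly exothermic step should pass through a transition state that looks like the reactants. It concluded that the forming bonds would be long, that partner B would stay nearly linear and that the transition state would be early.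

The energies come next. Unless something else is named, an energy here is an electronic energy with zero-point energy at ωB97M-V/def2-TZVP on geometries from B3LYP-D3(BJ)/def2-SVP in the gas phase and a barrier is counted from the separated molecules. Over the whole step the calculation gives a -81.0 kcal/mol reaction energy in electronic energy with zero-point energy between the separate, relaxed molecules of the two sides at ωB97M-V/def2-TZVP//B3LYP-D3(BJ)/def2-SVP in the gas phase. The climb to the transition state is the next question. Level after level on the same structures (the saddle point and the minima on both sides, from B3LYP-D3(BJ)/def2-SVP), the barrier in electronic energy with zero-point energy above the separated molecules in the gas phase reads 2.1 kcal/mol at ωB97X-D/def2-SVP, 4.1 kcal/mol at ωB97X-D/def2-TZVP and 2.6 kcal/mol at ωB97M-V/def2-TZVP. The blind forecast of 11.0 kcal/mol for the barrier in electronic energy with zero-point energy above the separated molecules at ωB97M-V/def2-TZVP//B3LYP-D3(BJ)/def2-SVP in the gas phase came out 8.4 kcal/mol too high.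

The geometry of the saddle point follows, bond by bond. The optimised structure has a C7-C5 distance of 2.49 Å at the transition state. The forecast of 2.45 Å for C7-C5 came out 0.04 Å too short, which counts as a hit. On the methylene side, the same structure has a C8-C2 distance of 2.41 Å. The forecast of 2.25 Å for C8-C2 came out 0.16 Å too short. In the computed ring, the path ends with a C7-C5 distance of 1.52 Å at the product end of the path and a C8-C2 distance of 1.50 Å.

The cost of bending the partners into place is the next matter. The electronic distortion energy of partner A at B3LYP-D3(BJ)/def2-SVP in the gas phase, 6.5 kcal/mol, and that of partner B, 5.6 kcal/mol, are about the same. Against this stands an electronic interaction energy of -12.3 kcal/mol between the two distorted partners at the transition state at B3LYP-D3(BJ)/def2-SVP in the gas phase.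

Bonding and charge can then be read at the saddle point. Charges are IAO charges and bond orders are Wiberg bond orders in the IAO basis, at B3LYP-D3(BJ)/def2-SVP. Across the gap between the molecules, partner A has given up 0.12 e of charge at the transition state, and partner B has taken up 0.12 e of charge at the transition state. Inside partner A the computed structure shows a bond order of 1.28 for C7-N1 at the transition state and a bond order of 1.34 for C8-N1, and inside partner B it shows a bond order of 2.70 for C5-C2. Between the partners, the new contacts reach a bond order of 0.20 for C7-C5 and a bond order of 0.24 for C8-C2.

How far along is the step at this point? Along the path the bonds change in one stage, and at the transition state, C8-C2 and C7-C5 are about equally far along. On average the two forming bonds stand at 20% of their change in bond order at the transition state. The blind forecast that the transition state would be early holds: this is an early transition state.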